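The benzene ring with its tert-butyl group, the sulfonyl group, the piperazine ring and the fused pair of rings keep all their bonds on both sides of the step in this molecule: `CC(C)(C)c1ccc(S(=O)(=O)N2CCN([C@@H:3]([C:1]([N:4]3[CH2:2]Cc4ncccc4[CH2:6]3)=[O:5])[CH3:7])CC2)cc1`. No bond forms or breaks: this is a turn about the bond from carbon to nitrogen of a tertiary amide. The axis C1-N4 joins the carbonyl carbon C1, which also carries O5 and C3, to the ring nitrogen N4. C3 is a stereocentre that holds the methyl carbon C7, a hydrogen and a nitrogen of the piperazine ring, whose opposite nitrogen bears the sulfonyl group. N4 belongs to a six-membered ring fused to a pyridine ring, and its two neighbours in that ring are the methylene carbons C2 and C6. C6 is bonded directly to the pyridine ring, whereas C2 reaches it through a further methylene group, on the fusion carbon beside the pyridine nitrogen. The neural network potential OrbMol v2 supplied both geometries and energies. The drawing leaves several questions open. Which methylene carbon on N4 faces O5 at the outset, and which faces it at the end? Through what angles does the ring pass, and where do its two arms lie midway? Does the bond C1-N4 stretch on the way, and does N4 keep its three bonds in one plane or fold into a pyramid? Does C1-O5 respond? Does C3 stay in place or follow the turn? What does the passage cost in energy, and do the two minima lie level?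

Before the turn C2 stands on the side of O5, and after the turn C6 does. Two torsion angles trace the path about the axis. At the transition state the dihedral angle O5-C1-N4-C2 comes to 70°; it is about 5° before the turn and about -175° after the turn. The torsion angle O5-C1-N4-C6 runs from about -170° through -52° at the saddle point to about 0°. At the saddle point both groups on N4 lean toward O5, one on each face of the carbonyl plane. The bonds at the carbonyl carbon come next. Before the turn C1-N4 is 1.36 Å, at the saddle point 1.44 Å, after the turn 1.36 Å. At the saddle point C1-O5 stands at 1.20 Å; it is 1.22 Å before the turn and 1.22 Å after the turn. C1-C3 runs from 1.54 Å through 1.52 Å at the saddle to 1.54 Å. The angles at the ring nitrogen complete that view. The angle sum at N4 reads about 330° at the transition state, against 360° before the turn and 360° after the turn. The group joined through C3-C1 turns as well. The torsion C7-C3-C1-O5 moves from about -45° through -124° at the transition state to about 105°.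

The energies of the path remain. The scale is gas-phase electronic energy, from the starting minimum, unless noted. The turn passes through a saddle point 17.5 kcal/mol above the start in electronic energy and carries a free energy barrier of 16.8 kcal/mol at 298 K (low modes treated after Grimme). The barrier is that of one initial conformer. The second minimum sits 2.2 kcal/mol above the first in electronic energy. The potential imitates ωB97M-V in def2-TZVPD. The free energy of the step at 298 K comes to 1.8 kcal/mol. Only one of the two ways over the top was calculated. The profile closes with 15.3 kcal/mol in electronic energy for the reverse step.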